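Which groups sit on or next to the reacting atoms in `[BH3-:9][NH3+:1].C[C:2](c1ncco1)=[O:8]>>[BH2:9][NH2:1].C[C@H:2](c1ncco1)[OH:8]`? As drawn, from left to right, this step is a transfer of two hydrogens from an amine borane to a carbonyl group.

In the amine borane, B9 and N1 are bonded to each other. B9 carries H9 and two further hydrogens, and it bears the formal negative charge. N1 carries H1 and two further hydrogens, and it bears the formal positive charge. Each of these two atoms has hydrogens as its sole substituents.

What does the carbonyl compound carry? The carbonyl carbon C2 is double-bonded to O8 and bears a methyl group and a ring. That ring has five members: three carbons, one nitrogen and one oxygen. The ring carbon bonded to C2 stands between the ring nitrogen and the ring oxygen. O8 bears no hydrogen.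

Between which atoms do the two hydrogens pass? H9 starts on B9 and ends on C2: B9-H9 breaks and H9-C2 forms. H1 starts on N1 and ends on O8: H1-N1 breaks and H1-O8 forms. C2-O8 drops to a single bond. The bond between B9 and N1 is drawn single on both sides.

What is new in the products? C2 now bears the former H9 and a hydroxyl group made of O8 and the former H1, beside the methyl group and the ring, and it is drawn as a stereocentre of one configuration. B9 and N1 each bear two hydrogens, and the drawn formal charges are gone.

Gas phase, electronic energies, barriers from the complex of the two partners; the geometries come from B3LYP-D3(BJ)/def2-SVP. From the separated molecules this step's barrier at B3LYP-D3(BJ)/def2-SVP reads 1.6 kcal/mol; they first bind to a complex 13.2 kcal/mol below them, and from that complex the barriers here are counted. Keep basis-set superposition in mind: with a double-zeta basis, partners that sit close use each other's basis functions, so the complex and the saddle point both come out a few kcal/mol too low relative to the separated molecules.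

14.8 kcal/mol at B3LYP-D3(BJ)/def2-SVP, 17.2 kcal/mol at ωB97M-V/def2-TZVP: this step's barrier moves by +2.4 kcal/mol between the two. Its class, 155 steps computed alike, has a median of +3.4 kcal/mol for that change, with eight of ten from +2.4 kcal/mol to +4.3 kcal/mol: this step lies at the lower edge of that span. What to allow for on a next step of this class computed alike: 1.0 kcal/mol around the barrier at B3LYP-D3(BJ)/def2-SVP with the class's median added, as in eight of ten or more of these steps. On this step itself 14.8 kcal/mol with the median added gives 18.2 kcal/mol, 1.0 kcal/mol from the 17.2 kcal/mol at ωB97M-V/def2-TZVP: within that allowance; taken as it is, the barrier at B3LYP-D3(BJ)/def2-SVP misses that at ωB97M-V/def2-TZVP by 2.4 kcal/mol; this step is one of the 155 steps counted.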